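The forecaster had before it the drawn structures, the list of bonds that change, the level of theory and the medium. It had no energy, no distance and no bond order from any calculation.

The reactant is `C[CH2:1][C@@H:3](C)[C@H:4](N)[CH:2]=O`. In it the methylene carbon C1 of the ethyl group is bonded to C3, which also bears a methyl group. C3 is bonded to C4, which carries the amino group and the aldehyde carbon C2. The products are `C/[CH:3]=[CH:4]/N` and `C[CH2:1][CH:2]=O`. Between these pictures C3-C1 breaks and C4-C2 breaks, while C1-C2 forms. C4-C3, drawn single in the reactant, rises to a double bond in the product. The four reacting atoms make up a ring of four at the saddle point.

From this the forecaster reasoned toward a barrier. It pictured the four-membered arrangement as geometrically awkward, and it thought that a saturated carbon would hand its bonding electrons to the carbonyl carbon with poor overlap. The forecaster argued that the migrating group is a primary alkyl group, and that no heteroatom on it would help. It expected the amino group to donate into the developing double bond, and it expected the carbonyl group to take up electron density as C1 approaches. The forecaster judged that these two effects would pull the barrier down somewhat. On the look of the saddle point, the forecaster reasoned that the amount of bond reorganisation should place the transition state centrally. It expected the forming bond to be still long there, and it expected the breaking bond from C3 to C1 to be stretched.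

Now the calculation. At the saddle point the geometry shows C1-C2 at 1.95 Å and C4-C2 at 1.65 Å and C3-C1 at 2.37 Å at the transition state. For what follows on the bonds, by bond order is meant the Wiberg bond order in the IAO basis, by charge the IAO charge, at B3LYP-D3(BJ)/def2-SVP on the data set's geometries. The calculation gives C1-C2 with a bond order of 0.53 at the transition state, C4-C2 with a bond order of 0.71 and C3-C1 with a bond order of 0.26. The fourth bond of the ring appears as C4-C3 with a bond order of 1.14. On how far each has come: C1-C2 stands at 53% of its change in bond order, and C3-C1 stands at 74% of its change in bond order. For the second breaking bond, C4-C2 stands at 26% of its change in bond order. Over the set, on average the three forming and breaking bonds stand at 51% of their change in bond order. The charges at the two ends of the new bond come out as -0.30 e on C1 and 0.21 e on C2.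

The energies need their convention: the level is B3LYP-D3/TZVP in the gas phase and the energies are given in electronic energy, unless something else is named; a barrier is counted from the reactant as the data set optimised it on its own. The RGD1 data set gives the energies, at B3LYP-D3/TZVP; ours, on the set's geometries, are the bond orders and charges, at B3LYP-D3(BJ)/def2-SVP; the set assigned the saddle point to this reaction with a trained classifier, and it reports no path followed from it at a DFT level. The calculation gives a barrier of 82.8 kcal/mol in electronic energy at B3LYP-D3/TZVP in the gas phase (above the reactant as the data set optimised it on its own). Between the two sides it gives a reaction energy of 15.7 kcal/mol in electronic energy at B3LYP-D3/TZVP in the gas phase (between the molecules of the two sides, each as the data set optimised it on its own). For the back reaction it gives a 67.1 kcal/mol reverse barrier in electronic energy at B3LYP-D3/TZVP in the gas phase (above the separate products, each as the data set optimised it on its own).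

The verdicts come item by item. On the height of the saddle point: the blind forecast of 72.0 kcal/mol for the barrier in electronic energy at B3LYP-D3/TZVP in the gas phase (above the reactant as the data set optimised it on its own) came out 10.8 kcal/mol too low. On the forming bond: the blind forecast of 2.15 Å for C1-C2 at the transition state came out 0.20 Å too long. On the bond between the ethyl group and C3: the forecast of 2.20 Å for C3-C1 came out 0.17 Å too short. On the position of the saddle point: the blind forecast that the transition state would be central holds: this is a central transition state.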